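The azide `C[N:5]=[N+:9]=[N-:3]` carries a methyl group on N5, which is bonded to N9, the middle atom of the chain; N3 stands at the free end and bears no group. As drawn, N9 has a formal positive charge and N3 a formal negative one. In the alkyne `COC(C[C:2]#[CH:4])OC`, C4 bears a hydrogen atom and C2 bears a methylene group, and this methylene group leads on to a carbon atom with two methoxy groups. Those methoxy groups sit on a carbon two bonds away from C2 and on no reacting atom.

The step as a whole is drawn as `C[N:5]=[N+:9]=[N-:3].COC(C[C:2]#[CH:4])OC>>COC(C[c:2]1[n:3][n:9][n:5](C)[cH:4]1)OC`. The step drawn here, read from left to right, is a 1,3-dipolar cycloaddition of an azide to an alkyne. The drawing pairs N5 with C4 and N3 with C2: these are the two bonds that form, and none is drawn as breaking. The product `COC(C[c:2]1[n:3][n:9][n:5](C)[cH:4]1)OC` holds a ring of five atoms. Going round it, C2 is joined to N3, N3 to N9, N9 to N5, N5 to C4, and C4 back to C2. The methyl group stays on N5, the side chain stays on C2, and C4 keeps its hydrogen atom, so C4 stands between the two substituted ring atoms.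

The discussion below stays with this one path and with what its computed points show. In what follows, energies are given in electronic energy at B3LYP-D3(BJ)/def2-SVP in the gas phase and a barrier is counted from the complex of the two partners, unless something else is named. Likewise, bond orders are Wiberg bond orders in the IAO basis.

The atoms to watch are N5 and C4 on one side, N3 and C2 on the other. In the calculation, 3% of the way along the stretch of the path in which the bonds change, the electronic energy at B3LYP-D3(BJ)/def2-SVP in the gas phase lies 13.5 kcal/mol above the complex of the two partners; N5-C4 measures 2.45 Å (bond order 0.08), N3-C2 measures 2.52 Å (0.07).

Where does the transition state lie? The transition state lies at 30% of the stretch of the path in which the bonds change. How high is the barrier? The calculation finds an 18.9 kcal/mol barrier above the complex of the two partners, in electronic energy at B3LYP-D3(BJ)/def2-SVP in the gas phase. Beside it stands a 23.0 kcal/mol barrier above the complex of the two partners, in electronic energy at ωB97M-V/def2-TZVP//B3LYP-D3(BJ)/def2-SVP in the gas phase.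

How far have the two forming bonds come at that point? The two forming bonds have made 22% of their change in bond order at the transition state, on average: by that measure (under 40% early, over 60% late) it is early; where it lies on the way, in per cent of the stretch, is another measure. And does one of them stand ahead of the other there? At the transition state, N5-C4 and N3-C2 are about equally far along. Do N5-C4 and N3-C2 change together along the path, or one after the other? Along the path N5-C4 and N3-C2 change together. N5-C4 has made half of its change by 55% of the stretch of the path in which the bonds change, and N3-C2 has made half of its change by 55% of that stretch. The path has a single stage.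

Back to N5-C4 and N3-C2: 97% of the way along the stretch of the path in which the bonds change, the electronic energy at B3LYP-D3(BJ)/def2-SVP in the gas phase lies 51.3 kcal/mol below the complex of the two partners; N5-C4 measures 1.45 Å (bond order 1.17), N3-C2 measures 1.42 Å (1.24). From the point at 97% of that stretch the energy has 21.3 kcal/mol yet to fall to the minimum at the product end of the path. The step has a reaction energy that comes to -72.6 kcal/mol between the minima at the two ends of the path, in electronic energy at B3LYP-D3(BJ)/def2-SVP in the gas phase.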